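`C[C:7]#[CH:3].CCO[BH:4]OCC`

C3-B4 and C7-H4 have to form and B4-H4 has to break in `C[C:7]#[CH:3].CCO[BH:4]OCC>>CCO[B:4](OCC)/[CH:3]=[CH:7]/C`. I read the left side. C3 is the alkyne end that carries a hydrogen. C7 carries the methyl group. B4 carries two ethoxy groups and H4. Now the right side. B4 is bonded to C3, and the former H4 is bonded to C7. C3-C7 is drawn triple on the left and double on the right. That is what the drawing gives me. The energies I take from the calculation.

As drawn, from left to right, this step is a hydroboration of an alkyne by a free monomeric borane, boron and hydrogen adding to one side over four centres.

I have the saddle point and the minima on both sides from one optimisation, at B3LYP-D3(BJ)/def2-SVP. Every other level is a single point on those geometries. I put the open points as questions. How high is the barrier at each level? What does the reaction energy come to at each level? How far does each level stand from the level of the geometry?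

I start at the level of the geometry. Unless something else is named, barriers are counted from the separated molecules and given in electronic energy, in the gas phase, at B3LYP-D3(BJ)/def2-SVP. The calculation gives a barrier that comes to 31.3 kcal/mol in electronic energy above the separated molecules at B3LYP-D3(BJ)/def2-SVP in the gas phase. For the whole step it gives a reaction energy that comes to -50.5 kcal/mol in electronic energy between the separate, relaxed molecules of the two sides at B3LYP-D3(BJ)/def2-SVP in the gas phase. These two are my reference.

Now I change the basis set alone and leave the geometries as they are. I go to B3LYP-D3(BJ)/6-31G(d). On those geometries I find a barrier that comes to 32.6 kcal/mol in electronic energy above the separated molecules at B3LYP-D3(BJ)/6-31G(d)//B3LYP-D3(BJ)/def2-SVP in the gas phase. For the two sides I note a reaction energy that comes to -50.5 kcal/mol in electronic energy between the separate, relaxed molecules of the two sides at B3LYP-D3(BJ)/6-31G(d)//B3LYP-D3(BJ)/def2-SVP in the gas phase. I write down the shift: going from B3LYP-D3(BJ)/def2-SVP to B3LYP-D3(BJ)/6-31G(d)//B3LYP-D3(BJ)/def2-SVP, in electronic energy in the gas phase, raises the barrier, counted from the separated molecules, by 1.3 kcal/mol.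

I try a third basis set, and I go to B3LYP-D3(BJ)/def2-TZVP. Here I get a barrier that comes to 36.5 kcal/mol in electronic energy above the separated molecules at B3LYP-D3(BJ)/def2-TZVP//B3LYP-D3(BJ)/def2-SVP in the gas phase. Beside it stands a reaction energy that comes to -45.7 kcal/mol in electronic energy between the separate, relaxed molecules of the two sides at B3LYP-D3(BJ)/def2-TZVP//B3LYP-D3(BJ)/def2-SVP in the gas phase. Against my reference, going from B3LYP-D3(BJ)/def2-SVP to B3LYP-D3(BJ)/def2-TZVP//B3LYP-D3(BJ)/def2-SVP, in electronic energy in the gas phase, raises the barrier, counted from the separated molecules, by 5.2 kcal/mol.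

That finishes the first functional. I turn to M06-2X/6-31G(d). On the same geometries I now note a barrier that comes to 31.7 kcal/mol in electronic energy above the separated molecules at M06-2X/6-31G(d)//B3LYP-D3(BJ)/def2-SVP in the gas phase. With it comes a reaction energy that comes to -48.9 kcal/mol in electronic energy between the separate, relaxed molecules of the two sides at M06-2X/6-31G(d)//B3LYP-D3(BJ)/def2-SVP in the gas phase. I check the reference again: going from B3LYP-D3(BJ)/def2-SVP to M06-2X/6-31G(d)//B3LYP-D3(BJ)/def2-SVP, in electronic energy in the gas phase, moves the barrier, counted from the separated molecules, by 0.4 kcal/mol: the two values count as about the same.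

Next on my list is PBE0-D3(BJ)/def2-SVP. I read off a barrier that comes to 25.6 kcal/mol in electronic energy above the separated molecules at PBE0-D3(BJ)/def2-SVP//B3LYP-D3(BJ)/def2-SVP in the gas phase. The two sides are separated by a reaction energy that comes to -54.9 kcal/mol in electronic energy between the separate, relaxed molecules of the two sides at PBE0-D3(BJ)/def2-SVP//B3LYP-D3(BJ)/def2-SVP in the gas phase. Once more the shift: going from B3LYP-D3(BJ)/def2-SVP to PBE0-D3(BJ)/def2-SVP//B3LYP-D3(BJ)/def2-SVP, in electronic energy in the gas phase, lowers the barrier, counted from the separated molecules, by 5.7 kcal/mol.

One level remains, ωB97X-D/def2-TZVP. It assigns the saddle point a barrier that comes to 34.2 kcal/mol in electronic energy above the separated molecules at ωB97X-D/def2-TZVP//B3LYP-D3(BJ)/def2-SVP in the gas phase. For the whole step I record a reaction energy that comes to -47.7 kcal/mol in electronic energy between the separate, relaxed molecules of the two sides at ωB97X-D/def2-TZVP//B3LYP-D3(BJ)/def2-SVP in the gas phase. The shift closes my list: going from B3LYP-D3(BJ)/def2-SVP to ωB97X-D/def2-TZVP//B3LYP-D3(BJ)/def2-SVP, in electronic energy in the gas phase, raises the barrier, counted from the separated molecules, by 2.9 kcal/mol.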